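The groups at the reacting atoms can be read from the reaction as drawn: `CC(C)C/[C:6](=[N:1]\C)[O:3][C:5](C)=O>>CC(C)C[C:6]([N:1](C)[C:5](C)=O)=[O:3]`. The step drawn here, read from left to right, is a Mumm rearrangement.

In the reactant, C6 carries an isobutyl group through its methylene carbon, a double bond to N1 and a single bond to O3. Beyond C6, N1 bears one methyl group. O3 links C6 to C5, the carbon of an acetyl group, and C5 also carries a methyl group and a carbonyl oxygen that bears no label. The molecule is an open chain, with no ring anywhere in it and no formal charge on any atom. Both sides of the reaction hold the same atoms, so the step is the isomerisation of one molecule, with no second partner. N1 and O3 are both bonded to C6, so the two stand one atom apart, and C5 is attached to O3.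

Four bonds change in the step. The O3-C5 bond breaks and the new N1-C5 bond forms, so the acetyl group passes from oxygen to nitrogen. C6-O3 rises to a double bond, and C6-N1 drops to a single bond. The isobutyl group and both methyl groups are spectators, none of their bonds changes as drawn, and no hydrogen atom changes its place. The product, again an open chain, is an imide: N1 now bears three carbons, namely its methyl carbon, C5 and C6, and O3 is a carbonyl oxygen on C6.

Barriers from the reactant at its lowest located minimum, in electronic energy, in the gas phase, on geometries optimised at B3LYP-D3(BJ)/def2-SVP. -0.2 kcal/mol: by so much this step's barrier moves from B3LYP-D3(BJ)/def2-SVP, 18.1 kcal/mol, to B3LYP-D3(BJ)/def2-TZVP, 17.9 kcal/mol. That move has a median of 0.0 kcal/mol in its class (51 steps computed alike) and runs from -0.5 kcal/mol to +0.5 kcal/mol in eight of ten: this step lies inside that span. Between B3LYP-D3(BJ)/def2-SVP and B3LYP-D3(BJ)/def2-TZVP the class's median move is small, 0.0 kcal/mol: on a next step of this class computed alike it is the allowance that counts: 0.5 kcal/mol around the barrier at B3LYP-D3(BJ)/def2-SVP with the median added, as in eight of ten or more of these steps. On this step itself 18.1 kcal/mol with the median added gives 18.1 kcal/mol, 0.2 kcal/mol from the 17.9 kcal/mol at B3LYP-D3(BJ)/def2-TZVP: within that allowance; taken as it is, the barrier at B3LYP-D3(BJ)/def2-SVP misses that at B3LYP-D3(BJ)/def2-TZVP by 0.2 kcal/mol; this step is itself among the 51 steps counted.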